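`CO[C:5]1=[CH:4][C@@H:7](F)[C:6]1=O`

A methoxy group sits on C5, a carbonyl oxygen on C6, and a fluorine and a hydrogen on C7 in `CO[C:5]1=[CH:4][C@@H:7](F)[C:6]1=O>>CO[C:5](/[CH:4]=[CH:7]/F)=[C:6]=O`. As drawn, from left to right, this step is an electrocyclic ring opening of a cyclobutenone to a vinylketene. The reactant on the left is a four-membered carbon ring: C5 and C4 share its double bond, C4 carries one hydrogen, C7 is a stereocentre, and C6 is the carbonyl carbon joined to both C5 and C7. The product on the right is an open chain. C6-C7 breaks. C6-C5 rises to a double bond, and C5, C6 and the oxygen now form the ketene unit. C5-C4 drops to a single bond. C4-C7 rises to a double bond, drawn with C5 and the fluorine on opposite sides, and C7 is a stereocentre no longer. Barriers are heights above the reactant at its lowest located minimum; no structure was relaxed in a solvent model: each such model acts on the gas-phase geometries as they are; all barriers rest on electronic energies from B3LYP-D3(BJ)/def2-SVP. This step has a barrier of 27.8 kcal/mol in the gas phase and one of 28.5 kcal/mol in a conductor-like polarizable continuum model of toluene; that makes a shift of +0.7 kcal/mol. Among the steps counted for the class, 919 in all, the shifts centre on a median of +0.8 kcal/mol, with eight of ten inside +0.3 kcal/mol to +1.1 kcal/mol; this step, itself counted, lies within that span. If a further step of this class is in question, the barrier in the gas phase plus 0.8 kcal/mol serves as the estimate of the one in the conductor-like model of toluene; that estimate has a margin of 0.5 kcal/mol, the span's greatest distance from the median; the margin is on the shift alone, not on how true the continuum model is; with 0.5 kcal/mol of margin on 0.8 kcal/mol, eight cases of ten share the sign of the shift, while its size runs from +0.3 kcal/mol to +1.1 kcal/mol. For the step at hand, 27.8 kcal/mol plus 0.8 kcal/mol gives 28.6 kcal/mol, while the conductor-like model of toluene gives 28.5 kcal/mol; the gap, 0.1 kcal/mol, lies inside the margin; the barrier in the gas phase, left as it is, lies 0.7 kcal/mol from the value computed in the conductor-like model of toluene.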